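The bonds to be made and broken are read from the labelled reaction `C[C:5]#[N+:9][CH2-:2].COc1cccc([C:1]#[C:7]C)c1>>COc1cccc([C:1]2=[C:7](C)[CH2:2][N:9]=[C:5]2C)c1`. The step drawn here, read from left to right, is a 1,3-dipolar cycloaddition of a nitrile ylide to an alkyne.

Two bonds have to be made, C5-C1 and C2-C7, and each joins one end of the chain C5, N9, C2 to one alkyne carbon. The chain belongs to the nitrile ylide `C[C:5]#[N+:9][CH2-:2]`, a neutral molecule that carries two formal charges: the positive charge stands on N9 and the negative charge on C2. C5 bears a methyl group and is triply bonded to N9, while C2 is a methylene end with two hydrogens, singly bonded to N9. The partner, `COc1cccc([C:1]#[C:7]C)c1`, is an internal alkyne. C1 carries a benzene ring with a methoxy group meta to the alkyne substituent, and C7 carries a methyl group.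

No pair of bonded atoms comes apart in the drawing, so no bond is gone outright. Two triple bonds each give up one bond instead: C1-C7 is a double bond on the product side, and the link between C5 and N9 is a double bond there as well. The product, `COc1cccc([C:1]2=[C:7](C)[CH2:2][N:9]=[C:5]2C)c1`, is a single neutral molecule built on a five-membered ring of C1, C7, C2, N9 and C5. C5-C1 and C2-C7 are single bonds in that ring, and neither N9 nor C2 carries a formal charge.

The geometries come from B3LYP-D3(BJ)/def2-SVP and stay the same at both levels; a reaction energy is the difference between the separate, relaxed molecules of the two sides; the comparison is of electronic energies in the gas phase. This step's reaction energy reads -90.0 kcal/mol at B3LYP-D3(BJ)/def2-SVP and -95.1 kcal/mol at ωB97M-V/def2-TZVP: the reaction energy shifts by -5.1 kcal/mol. For this class (296 counted steps), the median shift is -2.9 kcal/mol, with eight of ten between -4.5 kcal/mol and -2.2 kcal/mol; this step, one of those counted, lies under that span. With a further step of this class in hand, take 2.9 kcal/mol off the value at B3LYP-D3(BJ)/def2-SVP, and the result estimates its reaction energy at ωB97M-V/def2-TZVP, allowing 1.6 kcal/mol (how far the span above reaches from its median); such a margin covers the move from one level to the other and says nothing of the error left at the second. For this step the rule yields -90.0 kcal/mol less 2.9 kcal/mol, that is -92.9 kcal/mol, against -95.1 kcal/mol at ωB97M-V/def2-TZVP; 2.2 kcal/mol apart, outside the margin.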